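Let us begin with what stays the same in both reactions. You start from a six-membered lactone ring, `O=[C:1]1[O:9][CH2:5][CH:7]=[CH:4][C@H:2]1c1ccco1` in the 2-furyl member and `O=[C:1]1[O:9][CH2:5][CH:7]=[CH:4][C@H:2]1C1CC1` in the cyclopropyl member. Walk around it and you meet C1, O9, C5, C7, C4 and C2, with the carbonyl on C1 and the double bond between C7 and C4. What has to happen? C2-C1 breaks and C5-O9 breaks. O9-C1 rises to a double bond, and that unit leaves as carbon dioxide. In what remains, C2-C4 rises to a double bond, C7-C5 rises to a double bond and C4-C7 drops to a single bond, giving a diene.

Now, what differs? One group, the one on C2: 2-furyl in one member, cyclopropyl in the other. That group sits directly on an atom that loses a bond.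

You can put three questions to this change. What does it do to the barrier? What happens to each breaking bond at the transition state? And where does the step end?

For the energies, energies are given in electronic energy at ωB97M-V/def2-TZVP//B3LYP-D3(BJ)/def2-SVP in the gas phase, unless something else is named, and a barrier is counted from the reactant at its lowest located minimum. Take the barrier: going from the cyclopropyl member to the 2-furyl member lowers the barrier in electronic energy above the reactant at its lowest located minimum at ωB97M-V/def2-TZVP//B3LYP-D3(BJ)/def2-SVP in the gas phase by 1.4 kcal/mol, from 44.3 kcal/mol to 42.9 kcal/mol. Beside it stands a second comparison: the barrier in electronic energy above the reactant at its lowest located minimum at B3LYP-D3(BJ)/def2-SVP in the gas phase for the cyclopropyl member, 38.8 kcal/mol, is higher than that for the 2-furyl member, 36.4 kcal/mol.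

Now go to the transition state of each member, and keep in mind that by bond order is meant the Wiberg bond order in the IAO basis, at B3LYP-D3(BJ)/def2-SVP. Start with C2-C1, the bond on the carbon that carries the group. How long is it there? C2-C1 at the transition state of the cyclopropyl member, 1.83 Å, is shorter than that bond at the transition state of the 2-furyl member, 1.89 Å. Then turn to C5-O9, at the other end of the departing unit, and you find that C5-O9 at the transition state of the cyclopropyl member, 2.11 Å, is longer than that bond at the transition state of the 2-furyl member, 2.02 Å.

Which of these two bonds has come further in each member? At the transition state of the cyclopropyl member, C5-O9 is further along than C2-C1, and C5-O9 is further along than C2-C1 at the transition state of the 2-furyl member. And how far have they come on average? The mean share of their change in bond order that the two breaking bonds have made at the transition state of the cyclopropyl member, 54%, and that at the transition state of the 2-furyl member, 53%, are about the same. How evenly do they change? Here the synchronicity at the transition state of the 2-furyl member, 0.85, is larger than that at the transition state of the cyclopropyl member, 0.77. Where does the saddle point lie along the path? You will find that the transition state is central in both members.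

That leaves the end of the step, with carbon dioxide and the diene apart: the reaction energy in electronic energy between the separate, relaxed molecules of the two sides at ωB97M-V/def2-TZVP//B3LYP-D3(BJ)/def2-SVP in the gas phase for the cyclopropyl member, -1.9 kcal/mol, is higher than that for the 2-furyl member, -5.5 kcal/mol.

Does the C5-O9 distance at the transition state go along with the barrier here?

In this pair the lower barrier in electronic energy above the reactant at its lowest located minimum at ωB97M-V/def2-TZVP//B3LYP-D3(BJ)/def2-SVP in the gas phase goes with the shorter C5-O9 distance at the transition state.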